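`FC(F)[C:9](=[CH2:3])[N-:6][N+:4]#[C:8]c1ccccc1>>FC(F)[C:9]1=[N:6][N:4]=[C:8](c2ccccc2)[CH2:3]1`

`CO[C:9](=[CH2:3])[N-:6][N+:4]#[C:8]c1ccccc1>>CO[C:9]1=[N:6][N:4]=[C:8](c2ccccc2)[CH2:3]1`

One class holds both reactions shown: taken from left to right as drawn, either one is a 1,5-electrocyclisation of an N-vinyl nitrile imine.

The single change between the two structures is the group on C9: the difluoromethyl member carries a difluoromethyl group there, the methoxy member a methoxy group. On the left-hand side of each reaction stands one open chain: the methylene carbon C3 is double-bonded to C9, C9 is bonded to N6, which bears a formal negative charge, N6 is bonded to N4, which bears a formal positive charge, and N4 is triple-bonded to C8, which bears a phenyl ring. The right-hand side of each reaction is one molecule with a five-membered ring of three carbons and two nitrogens. The ring runs through C9, N6, N4, C8 and C3, and the two formal charges are gone. The new bond, the same in both reactions, is C8-C3, which closes the ring. C9-C3 drops to a single bond, and N6-C9 rises to a double bond. C8-N4, a triple bond on the left-hand side, is a double bond on the right-hand side. On both sides the changed group sits on C9, an atom whose bonds to C3 and N6 change; in the ring it stands beside N6 and C3, and C3 is one end of the new bond.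

The structures of reactants and products were optimised once, at B3LYP-D3(BJ)/def2-SVP, and their harmonic frequencies come from that level too; one definition serves both members: right-hand side less left-hand side, taken between the reactant and the product, each at its lowest located minimum; the level B3LYP-D3(BJ)/def2-SVP and the gas phase are common to the four reaction energies; a difference of 1.0 kcal/mol or less is too close to call; above that, the lower reaction energy is the more negative or less positive one; in the free energies the temperature is 298.15 K and each molecule is an ideal gas at 1 atm.

For the reaction energy in electronic energy the calculation returns -38.7 kcal/mol for the difluoromethyl member and -45.6 kcal/mol for the methoxy member; the methoxy member's reaction energy is the lower of the two, by 6.9 kcal/mol.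

The difluoromethyl member has a reaction energy of -35.1 kcal/mol in free energy, the methoxy member one of -40.8 kcal/mol: the methoxy member is lower in reaction energy by 5.7 kcal/mol.

The methoxy member's reaction energy less the difluoromethyl member's equals the energy of an exchange on paper, in which the methoxy member's reaction runs forwards and the difluoromethyl member's backwards.

From electronic energy to free energy, +3.6 kcal/mol is the shift of the difluoromethyl member's reaction energy and +4.8 kcal/mol that of the methoxy member's; the difference reads -6.9 kcal/mol in electronic energy and -5.7 kcal/mol in free energy and so changes by 1.2 kcal/mol.

For 86 counted pairs from 59 reactions of the class, signs aside, the median is 3.6 kcal/mol for a reaction energy's shift and 0.3 kcal/mol for a difference's change, and 0.7 kcal/mol bounds the change in eight pairs out of ten; a lower member can be named in electronic energy in 54 pairs: in free energy the same member is lower in 49, the other in none, and the call is too close in 5; the pairs counted for the class include this pair.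

If a pair is a new one of this class, take the difference in free energy to be its value in electronic energy: within 0.7 kcal/mol of that value eight times out of ten; the lower member stays the lower in 49 of 54 pairs that can be ranked; single reaction energies are shifted at least twice as much, 3.6 kcal/mol against 0.3 kcal/mol in the median; the accuracy of the harmonic treatment is not what these counts test.

In this pair the difference changes by 1.2 kcal/mol, outside the rule's 0.7 kcal/mol; the ranking is the same both times: the methoxy member lies lower in electronic energy and in free energy.

How often such an estimate holds was counted on some computed cases of the class; for further cases it may hold less often.

B3LYP-D3(BJ)/def2-SVP puts the electronic reaction energies too high: on the same geometries ωB97M-V/def2-TZVP gives -50.5 kcal/mol for the difluoromethyl member and -56.6 kcal/mol for the methoxy member.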